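`C1CC1[N+:9](=[CH2:5])[O-:4].C[C:8](C)=[CH:1][N+](=O)[O-]`

The ring of five atoms in which the bonds change, C5, N9, O4, C1 and C8, belongs to the step `C1CC1[N+:9](=[CH2:5])[O-:4].C[C:8](C)=[CH:1][N+](=O)[O-]>>C[C:8]1(C)[CH2:5][N:9](C2CC2)[O:4][C@H:1]1[N+](=O)[O-]`. The step drawn here, read from left to right, is a 1,3-dipolar cycloaddition of a nitrone to an alkene. In the drawn structures, C5 and O4 are the two ends of the nitrone `[CH2:5]=[N+:9]([O-:4])C1CC1`, with N9 between them and a cyclopropyl group on N9. C1 and C8 are the alkene carbons of `C[C:8](C)=[CH:1][N+](=O)[O-]`: C1 carries the nitro group and C8 carries two methyl groups. C5-C8 and O4-C1 are the two new bonds. C5-N9 drops to a single bond, and C8-C1 drops to a single bond. The product `CC1(C)CN(C2CC2)O[C@H]1[N+](=O)[O-]` holds these atoms in a ring of five. The transition state of the step is endo, with the nitro group as the reference group.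

How high is the barrier of this step? How far does its number move with the kind of energy, with the level of theory and with the medium? As a starting point, here the level is ωB97M-V/def2-TZVP//B3LYP-D3(BJ)/def2-SVP in the gas phase, energies are told in electronic energy and a barrier is measured from the separated molecules, save where something else is named. The calculation assigns the step a barrier of 14.9 kcal/mol at ωB97M-V/def2-TZVP//B3LYP-D3(BJ)/def2-SVP in the gas phase, in electronic energy, above the separated molecules.

Zero-point energy comes in next, and the step has a barrier of 16.6 kcal/mol at ωB97M-V/def2-TZVP//B3LYP-D3(BJ)/def2-SVP in the gas phase, in electronic energy with zero-point energy, above the separated molecules. For comparison, going from electronic energy to electronic energy with zero-point energy at B3LYP-D3(BJ)/def2-SVP in the gas phase raises the barrier, counted from the separated molecules, by 1.7 kcal/mol. Enthalpy is the following kind, with a barrier of 15.9 kcal/mol at ωB97M-V/def2-TZVP//B3LYP-D3(BJ)/def2-SVP in the gas phase, in enthalpy, above the separated molecules. Free energy brings a barrier of 30.6 kcal/mol at ωB97M-V/def2-TZVP//B3LYP-D3(BJ)/def2-SVP in the gas phase, in free energy (harmonic, 1 atm), above the separated molecules. Beside it stands the matching shift: going from electronic energy to free energy (harmonic, 1 atm) at B3LYP-D3(BJ)/def2-SVP in the gas phase raises the barrier, counted from the separated molecules, by 15.7 kcal/mol. The treatment of the low modes is the next choice, and it leads to a barrier of 30.7 kcal/mol at ωB97M-V/def2-TZVP//B3LYP-D3(BJ)/def2-SVP in the gas phase, in free energy (low modes after Grimme, 1 atm), above the separated molecules. For dissolved species, the standard state of a free energy is the agreed reference concentration to which every species is referred. With such a reference, the step has a barrier of 28.7 kcal/mol at ωB97M-V/def2-TZVP//B3LYP-D3(BJ)/def2-SVP in the gas phase, in free energy (harmonic, 1 M), above the separated molecules and a barrier of 28.8 kcal/mol at ωB97M-V/def2-TZVP//B3LYP-D3(BJ)/def2-SVP in the gas phase, in free energy (low modes after Grimme, 1 M), above the separated molecules.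

The electronic energy of the same geometries can also be taken through other functionals. One set of structures, the saddle point and the minima on both sides as optimised at B3LYP-D3(BJ)/def2-SVP, gives a barrier in electronic energy above the separated molecules in the gas phase of 7.7 kcal/mol at B3LYP-D3(BJ)/def2-SVP, 15.6 kcal/mol at M06-2X/def2-TZVP, 11.2 kcal/mol at PBE0-D3(BJ)/def2-TZVP, 15.5 kcal/mol at ωB97X-D/def2-TZVP and 14.9 kcal/mol at ωB97M-V/def2-TZVP. Taken one functional at a time, with B3LYP-D3(BJ)/def2-SVP as the reference, M06-2X/def2-TZVP//B3LYP-D3(BJ)/def2-SVP gives a barrier, counted from the separated molecules, that is 7.9 kcal/mol higher, in electronic energy in the gas phase. In the same comparison, with B3LYP-D3(BJ)/def2-SVP as the reference, PBE0-D3(BJ)/def2-TZVP//B3LYP-D3(BJ)/def2-SVP gives a barrier, counted from the separated molecules, that is 3.5 kcal/mol higher, in electronic energy in the gas phase. Likewise, with B3LYP-D3(BJ)/def2-SVP as the reference, ωB97X-D/def2-TZVP//B3LYP-D3(BJ)/def2-SVP gives a barrier, counted from the separated molecules, that is 7.8 kcal/mol higher, in electronic energy in the gas phase.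

The last variable is the medium, with two continuum models for each of two solvents. In the first of these comparisons, going from the gas phase to a conductor-like polarizable continuum model of acetonitrile at B3LYP-D3(BJ)/def2-SVP, in electronic energy, moves the barrier, counted from the separated molecules, by 0.9 kcal/mol: the two values count as about the same. In the second, going from the gas phase to the SMD (solvation model based on density) continuum model of acetonitrile at B3LYP-D3(BJ)/def2-SVP, in electronic energy, moves the barrier, counted from the separated molecules, by 0.3 kcal/mol: the two values count as about the same. In the third, going from the gas phase to a conductor-like polarizable continuum model of toluene at B3LYP-D3(BJ)/def2-SVP, in electronic energy, moves the barrier, counted from the separated molecules, by 0.7 kcal/mol: the two values count as about the same. In the fourth, going from the gas phase to the SMD (solvation model based on density) continuum model of toluene at B3LYP-D3(BJ)/def2-SVP, in electronic energy, raises the barrier, counted from the separated molecules, by 1.1 kcal/mol.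

The path shows a -17.3 kcal/mol reaction energy at B3LYP-D3(BJ)/def2-SVP in the gas phase, in electronic energy, between the minima at the two ends of the path. The step closes with a -23.8 kcal/mol reaction energy at ωB97M-V/def2-TZVP//B3LYP-D3(BJ)/def2-SVP in the gas phase, in electronic energy, between the minima at the two ends of the path.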